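How high is the barrier of this step, and which number do I quote when one saddle point can be given in several ways?

Let us take the bonds straight from the drawing, `c1cc([C:6]2([C:8](=[O:3])[N-:5][Cl:9])CCC2)co1>>c1cc([C:6]2([N:5]=[C:8]=[O:3])CCC2)co1.[Cl-:9]`: C6-N5 forms, C6-C8 breaks and N5-Cl9 breaks. C8-N5 rises to a double bond. Read the left side slowly. C6 belongs to a four-membered ring of carbons, and it also carries the five-membered ring with its oxygen and the carbonyl carbon C8. C8 holds O3 and N5, and N5 bears the negative charge and Cl9. On the right, N5 stands bonded to both C6 and C8, C8 still holds O3, and Cl9 has left as the halide ion.

As drawn, from left to right, this step is a Hofmann rearrangement of an N-haloamide anion to an isocyanate and a halide ion.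

Your question now divides into several. How high is the saddle point in bare electronic energy? Where does it stand as each further term enters? What do other functionals give on the same geometries? What does the surrounding medium do?

We need a convention to start from: here the level is ωB97M-V/def2-TZVP//B3LYP-D3(BJ)/ma-def2-SVP (with p functions on hydrogen) in a conductor-like polarizable continuum model of water, energies are told in electronic energy and a barrier is measured from the reactant at its lowest located minimum, save where something else is named; the geometries were optimised in that medium too. On that footing the step has a barrier of 20.6 kcal/mol in electronic energy above the reactant at its lowest located minimum at ωB97M-V/def2-TZVP//B3LYP-D3(BJ)/ma-def2-SVP (with p functions on hydrogen) in a conductor-like polarizable continuum model of water.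

Now walk through the kinds of energy one at a time. The zero-point term comes next, and the step has a barrier of 18.9 kcal/mol in electronic energy with zero-point energy above the reactant at its lowest located minimum at ωB97M-V/def2-TZVP//B3LYP-D3(BJ)/ma-def2-SVP (with p functions on hydrogen) in a conductor-like polarizable continuum model of water. Enthalpy is the following kind, with a barrier of 19.2 kcal/mol in enthalpy above the reactant at its lowest located minimum at ωB97M-V/def2-TZVP//B3LYP-D3(BJ)/ma-def2-SVP (with p functions on hydrogen) in a conductor-like polarizable continuum model of water.

The free energy of activation is the difference in free energy between the saddle point and the reactant, the quantity that enters the rate constant of a step. For this step the calculation finds a barrier of 18.4 kcal/mol in free energy (harmonic, 1 atm) above the reactant at its lowest located minimum at ωB97M-V/def2-TZVP//B3LYP-D3(BJ)/ma-def2-SVP (with p functions on hydrogen) in a conductor-like polarizable continuum model of water. The geometry's own level offers the same comparison as a shift: at B3LYP-D3(BJ)/ma-def2-SVP (with p functions on hydrogen) in a conductor-like polarizable continuum model of water, free energy (harmonic, 1 atm) in place of electronic energy lowers the barrier, counted from the reactant at its lowest located minimum, by 2.2 kcal/mol.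

The treatment of the low modes is the next choice, and it gives a barrier of 18.5 kcal/mol in free energy (low modes after Grimme, 1 atm) above the reactant at its lowest located minimum at ωB97M-V/def2-TZVP//B3LYP-D3(BJ)/ma-def2-SVP (with p functions on hydrogen) in a conductor-like polarizable continuum model of water. The standard state is the last choice on this line. The harmonic treatment then gives a barrier of 18.4 kcal/mol in free energy (harmonic, 1 M) above the reactant at its lowest located minimum at ωB97M-V/def2-TZVP//B3LYP-D3(BJ)/ma-def2-SVP (with p functions on hydrogen) in a conductor-like polarizable continuum model of water. The treatment of the low modes, in turn, gives a barrier of 18.5 kcal/mol in free energy (low modes after Grimme, 1 M) above the reactant at its lowest located minimum at ωB97M-V/def2-TZVP//B3LYP-D3(BJ)/ma-def2-SVP (with p functions on hydrogen) in a conductor-like polarizable continuum model of water.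

Next, hold the structures still and change the functional. One set of structures, the saddle point and the minima on both sides as optimised at B3LYP-D3(BJ)/ma-def2-SVP (with p functions on hydrogen), gives a barrier in electronic energy above the reactant at its lowest located minimum in a conductor-like polarizable continuum model of water of 12.2 kcal/mol at B3LYP-D3(BJ)/ma-def2-SVP (with p functions on hydrogen), 20.5 kcal/mol at M06-2X/def2-TZVP, 19.5 kcal/mol at ωB97X-D/def2-TZVP and 20.6 kcal/mol at ωB97M-V/def2-TZVP.

The last question concerns the medium, with the geometries held as they are. Going from the gas phase to a conductor-like polarizable continuum model of dichloromethane at B3LYP-D3(BJ)/ma-def2-SVP (with p functions on hydrogen), both on the geometries optimised in a conductor-like polarizable continuum model of water, in electronic energy, lowers the barrier, counted from the reactant at its lowest located minimum, by 4.6 kcal/mol. In the same way, going from the gas phase to a conductor-like polarizable continuum model of acetonitrile at B3LYP-D3(BJ)/ma-def2-SVP (with p functions on hydrogen), both on the geometries optimised in a conductor-like polarizable continuum model of water, in electronic energy, lowers the barrier, counted from the reactant at its lowest located minimum, by 5.3 kcal/mol. Likewise, going from the gas phase to a conductor-like polarizable continuum model of water at B3LYP-D3(BJ)/ma-def2-SVP (with p functions on hydrogen), both on the geometries optimised in a conductor-like polarizable continuum model of water, in electronic energy, lowers the barrier, counted from the reactant at its lowest located minimum, by 5.5 kcal/mol.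

Finally, where does the step lead? The path closes with a reaction energy that comes to -47.1 kcal/mol in electronic energy between the minima at the two ends of the path at B3LYP-D3(BJ)/ma-def2-SVP (with p functions on hydrogen) in a conductor-like polarizable continuum model of water. The step shows a reaction energy that comes to -40.0 kcal/mol in electronic energy between the minima at the two ends of the path at ωB97M-V/def2-TZVP//B3LYP-D3(BJ)/ma-def2-SVP (with p functions on hydrogen) in a conductor-like polarizable continuum model of water.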